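Trace the reaction `C[CH2:6][OH:1].COc1ccccc1[C:3](C(F)(F)F)=[O:9]>>C[CH:6]=[O:1].COc1ccccc1[C@@H:3](C(F)(F)F)[OH:9]` along its path, bond by bond, and state how high its barrier stands.

C3 bears the trifluoromethyl group and an aryl ring, and O9 is double-bonded to it. The ring carries a methoxy group on the carbon next to the one joined to C3. C6 bears a methyl group, H6 and O1, and O1 bears H1. Two bonds form, H6-C3 and H1-O9, and two break, H6-C6 and O1-H1. C6-O1 rises to a double bond and C3-O9 drops to a single bond. As drawn, from left to right, this step is an uncatalysed transfer of two hydrogens from an alcohol to a carbonyl group.

From these structures the forecaster reasoned that the trifluoromethyl group would make C3 very electrophilic and ease the arrival of H6. The lack of any metal or acid should work against that gain. The proton should be the more mobile particle, and O9 should be the most basic site. The forecaster expected O1-H1 to stretch ahead of H6-C6. Partial protonation of O9 should sharpen the electrophilicity of C3, and H6 should then move. That would give a path in two stages, with the proton leading and the hydride coming second. The transfer of H6 should define the transition state and should make it central.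

Throughout the answer, energies are given in electronic energy at B3LYP-D3(BJ)/def2-SVP in the gas phase and a barrier is counted from the complex of the two partners, unless something else is named. As for the terms, by bond order is meant the Wiberg bond order in the IAO basis, by charge the IAO charge.

H6 and H1 are the atoms to look at on the climb: once 51% of the stretch of the path in which the bonds change lies behind, the electronic energy at B3LYP-D3(BJ)/def2-SVP in the gas phase has come to 24.2 kcal/mol above the complex of the two partners; H6-C3 measures 1.35 Å (bond order 0.43), H1-O9 measures 1.27 Å (0.35), H6-C6 measures 1.32 Å (0.49), O1-H1 measures 1.12 Å (0.52).

Where does the transition state lie? 52% of the stretch of the path in which the bonds change lies before the transition state. The blind forecast that the transition state would be central holds: the four forming and breaking bonds have made 50% of their change in bond order at the transition state, on average: by that measure (under 40% early, over 60% late) it is central; where it lies on the way, in per cent of the stretch, is another measure.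

Do the bonds change together or one after the other? The blind forecast that O1-H1 would change before H6-C6 along the path does not hold: along the path H6-C6 and O1-H1 change together. For the two bonds that break, H6-C6 reaches half of its change at 51% of the stretch of the path in which the bonds change, and O1-H1 reaches half of its change at 53% of that stretch. For the two bonds that form, H6-C3 reaches half of its change at 52% of that stretch, and H1-O9 reaches half of its change at 53% of that stretch. On the shape of the path, the blind forecast that the path would run in two stages does not hold: along the path the bonds change in one stage.

How high is the barrier? The climb comes out as a 30.2 kcal/mol barrier at ωB97M-V/def2-TZVP//B3LYP-D3(BJ)/def2-SVP in the gas phase, in electronic energy, above the complex of the two partners. Beside it stands a 24.4 kcal/mol barrier at B3LYP-D3(BJ)/def2-SVP in the gas phase, in electronic energy, above the complex of the two partners. The blind forecast of 32.0 kcal/mol for the barrier in electronic energy above the complex of the two partners at B3LYP-D3(BJ)/def2-SVP in the gas phase lies 7.6 kcal/mol over the calculated value.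

Then H6-C3 and H1-O9 are the bonds to look at: once 73% of the stretch of the path in which the bonds change lies behind, the electronic energy at B3LYP-D3(BJ)/def2-SVP in the gas phase has come to 13.0 kcal/mol above the complex of the two partners; H6-C3 measures 1.11 Å (bond order 0.79), H1-O9 measures 0.99 Å (0.70), H6-C6 measures 1.65 Å (0.12), O1-H1 measures 1.48 Å (0.17).

At 73% of that stretch the path is not yet at its end: the energy there lies 21.3 kcal/mol above the minimum at the product end of the path. The calculation gives a reaction energy of -8.3 kcal/mol at B3LYP-D3(BJ)/def2-SVP in the gas phase, in electronic energy, between the minima at the two ends of the path.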